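`C1CC1[C:6]#[N+:2][O-:8].C1CC[C:5](=[S:3])CC1`

Five atoms make up the ring in which the bonds change: C6, N2 and O8 from one partner, S3 and C5 from the other. The reaction as drawn is `C1CC1[C:6]#[N+:2][O-:8].C1CC[C:5](=[S:3])CC1>>C1CC[C:5]2(CC1)[O:8][N:2]=[C:6](C1CC1)[S:3]2`. As drawn, from left to right, this step is a 1,3-dipolar cycloaddition of a nitrile oxide to a thiocarbonyl group.

Take the two partners apart. In `C1CC1[C:6]#[N+:2][O-:8]` a cyclopropyl group stands on C6, C6 is triply bonded to N2, and N2 is bonded to O8. N2 carries the formal positive charge and O8 the formal negative one. In `C1CC[C:5](=[S:3])CC1` C5 is a ring carbon, doubly bonded to S3, with a methylene group on each side. The drawing fixes which end meets which: C6 meets S3, and O8 meets C5.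

Two bonds form, C6-S3 and O8-C5. S3-C5 drops to a single bond. C6-N2 is drawn triple on the left of the arrow and double on the right, and O8-N2 is drawn single on both sides. In `C1CC[C:5]2(CC1)[O:8][N:2]=[C:6](C1CC1)[S:3]2` C5 carries both S3 and O8, and it is shared by the carbocycle and the new ring. O8 and S3 each go from one bond to two, the cyclopropyl group stays on C6, and neither N2 nor O8 carries a formal charge in the structure as drawn. The product holds every atom of both partners.

For the energies that come, the level is B3LYP-D3(BJ)/def2-SVP in the gas phase, the energies are given in electronic energy and a barrier is counted from the complex of the two partners, unless something else is named. For the bonds, by bond order is meant the Wiberg bond order in the IAO basis, by charge the IAO charge. The path has a single stage.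

Where on the stretch of changing bonds does the transition state lie? 37% of the stretch of the path in which the bonds change lies before the transition state. The atoms to watch there are C6 with S3 and O8 with C5. 37% of the way along the stretch of the path in which the bonds change, the electronic energy at B3LYP-D3(BJ)/def2-SVP in the gas phase lies 8.9 kcal/mol above the complex of the two partners; C6-S3 measures 2.51 Å (bond order 0.25), O8-C5 measures 2.23 Å (0.24).

How high is the barrier at this transition state? The calculation gives a barrier of 8.9 kcal/mol in electronic energy above the complex of the two partners at B3LYP-D3(BJ)/def2-SVP in the gas phase. Beside it stands a barrier of 9.8 kcal/mol in electronic energy above the complex of the two partners at ωB97M-V/def2-TZVP//B3LYP-D3(BJ)/def2-SVP in the gas phase.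

How far have the two forming bonds come at the transition state? At the transition state the two forming bonds stand, on average, at 25% of their change in bond order; under 40% counts as early and over 60% as late, so it is early; the per cent of the stretch measures something else, the place on the way.

On the far side of the barrier, the pairs to read are again C6 with S3 and O8 with C5. 99% of the way along the stretch of the path in which the bonds change, the electronic energy at B3LYP-D3(BJ)/def2-SVP in the gas phase lies 26.4 kcal/mol below the complex of the two partners; C6-S3 measures 1.86 Å (bond order 0.98), O8-C5 measures 1.50 Å (0.88). At 99% of that stretch the path is not yet at its end: the energy there lies 6.0 kcal/mol above the minimum at the product end of the path. For the step as a whole the calculation finds a reaction energy of -32.4 kcal/mol in electronic energy between the minima at the two ends of the path at B3LYP-D3(BJ)/def2-SVP in the gas phase. With the geometries unchanged, a better level, ωB97M-V/def2-TZVP, gives this step a reaction energy of -42.1 kcal/mol.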